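Look at what sits on the reacting atoms in `COC(=O)C[C:3](C)([CH3:1])[N+:5](C)(C)[O-:2]>>COC(=O)C[C:3](C)=[CH2:1].C[N:5](C)[OH:2]`. O2 is bonded to N5 and carries the negative formal charge, and N5 carries the positive one along with two methyl groups. N5 is bonded to C3, and C3 also bears a methyl group, the methyl carbon C1 with its hydrogen H1, and a methylene that holds the methoxycarbonyl group. What must change? H1-O2 forms, H1-C1 breaks and C3-N5 breaks, and C1-C3 rises to a double bond. The other member starts from `C[C:3]([CH3:1])(CC(F)(F)F)[N+:5](C)(C)[O-:2]`: the same frame, with trifluoromethyl where methoxycarbonyl stood. Where is the change, then? The varied group sits on the methylene bonded to C3, and that methylene neither gains nor loses a bond.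

What would you forecast from these drawings alone? The forecaster reasoned that C3 would carry some positive character as N5 departs. The forecaster expected the trifluoromethyl group to withdraw strongly and to make C3 less willing to shed N5. It thought the ester carbonyl oxygen could offer a small stabilisation at the transition state. It reasoned that a remote group would perturb the step only slightly. The forecaster concluded that the methoxycarbonyl member would have the lower barrier and that the separation would be small.

The setting, unless another is named: electronic energy, ωB97M-V/def2-TZVP//B3LYP-D3(BJ)/def2-SVP, the gas phase, with a barrier measured from the reactant at its lowest located minimum. As to the ranking of the two members, the blind forecast that the methoxycarbonyl member would have the lower barrier does not hold: the barrier in electronic energy above the reactant at its lowest located minimum at ωB97M-V/def2-TZVP//B3LYP-D3(BJ)/def2-SVP in the gas phase for the methoxycarbonyl member, 28.2 kcal/mol, is higher than that for the trifluoromethyl member, 25.8 kcal/mol. The blind forecast of 1.5 kcal/mol for the gap by which the methoxycarbonyl member would lie below the other, both barriers taken in electronic energy above the reactant at its lowest located minimum at ωB97M-V/def2-TZVP//B3LYP-D3(BJ)/def2-SVP in the gas phase, came out 3.9 kcal/mol too large.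

And the plain difference between them? The barrier in electronic energy above the reactant at its lowest located minimum at ωB97M-V/def2-TZVP//B3LYP-D3(BJ)/def2-SVP in the gas phase of the methoxycarbonyl member lies 2.4 kcal/mol above that of the trifluoromethyl member.

Now you can open up each transition state. For the progress of a bond, by bond order is meant the Wiberg bond order in the IAO basis, at B3LYP-D3(BJ)/def2-SVP. The transition state is central in both members. Start with the two bonds at H1, the atom in transit. H1-C1 and H1-O2 are about equally far along at the transition state of the methoxycarbonyl member, and H1-C1 and H1-O2 are about equally far along at the transition state of the trifluoromethyl member. And C3-N5, on the carbon that bears the varied methylene? At the transition state of the trifluoromethyl member, H1-O2 is less advanced than C3-N5, and at the transition state of the trifluoromethyl member, C3-N5 is further along than H1-C1. Now set the members side by side: the two members are about the same in the H1-O2 distance, the H1-C1 distance, the C3-N5 distance, the share of its change in bond order that H1-O2 has made, the share of its change in bond order that H1-C1 has made and the share of its change in bond order that C3-N5 has made, all at the transition state.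

Where does the step end? The reaction energy in electronic energy between the separate, relaxed molecules of the two sides at ωB97M-V/def2-TZVP//B3LYP-D3(BJ)/def2-SVP in the gas phase for the trifluoromethyl member, 2.5 kcal/mol, is lower than that for the methoxycarbonyl member, 6.3 kcal/mol.

How far does the difference in barrier hang on the level of theory? The barrier in electronic energy above the reactant at its lowest located minimum at B3LYP-D3(BJ)/def2-SVP in the gas phase for the trifluoromethyl member, 15.8 kcal/mol, is lower than that for the methoxycarbonyl member, 18.7 kcal/mol.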